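Student: Which bonds change when this ester comes apart, and what does the path look like?

Tutor: Let us start with the drawing and go slowly: `C[C:9](=[O:8])[O:5][C@@H:3](c1cccc(C(F)(F)F)c1)[CH3:1]>>C[C:9]([OH:8])=[O:5].FC(F)(F)c1cccc([CH:3]=[CH2:1])c1`. On the left, C3 carries the aryl ring with its trifluoromethyl group, the methyl carbon C1 and the ester oxygen O5. O5 is joined to C9, and C9 bears the carbonyl oxygen O8 and a methyl group. H1 is one of the hydrogens on C1. Comparing the two sides, H1-C1 and C3-O5 break, and H1-O8 forms. C1-C3 rises to a double bond, O5-C9 rises to a double bond, and C9-O8 drops to a single bond. At the transition state the six atoms H1, C1, C3, O5, C9 and O8 form a ring.

The step drawn here, read from left to right, is an ester pyrolysis (syn elimination of an acid from a carboxylic or carbonic ester).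

Here is what one would expect from the structures alone. The forecaster reasoned that positive charge would build on C3 as C3-O5 stretched, with the aryl ring spreading it. It reasoned that this should make the carbon-oxygen cleavage the leading motion, and that the transfer of H1 to O8 should trail behind it. So C3-O5 was expected to change before H1-O8. The forecaster reasoned that the same ring would couple the three forming and breaking bonds, and it expected a single saddle with no intermediate. The forecaster judged that the transition state would be central in its overall geometry. It expected the aryl ring on C3 to lower the barrier, and the trifluoromethyl group should blunt that benefit. From these two effects the forecaster guessed a value for the barrier.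

Now to the calculation, one question at a time. Unless something else is named, barriers are counted from the minimum at the reactant end of the path and given in electronic energy, in the gas phase, at B3LYP-D3(BJ)/def2-SVP. Bond orders are Wiberg bond orders in the IAO basis and charges are IAO charges.

Where does the transition state lie? The transition state comes at 61% of the stretch of the path in which the bonds change. Watch H1 and O5 here: once 61% of the stretch of the path in which the bonds change lies behind, the electronic energy at B3LYP-D3(BJ)/def2-SVP in the gas phase has come to 41.7 kcal/mol above the minimum at the reactant end of the path; H1-O8 measures 1.37 Å (bond order 0.32), H1-C1 measures 1.27 Å (0.53), C3-O5 measures 2.10 Å (0.29). As to where the saddle sits, the blind forecast that the transition state would be central holds: the three forming and breaking bonds have made 50% of their change in bond order at the transition state, on average: by that measure (under 40% early, over 60% late) it is central; where it lies on the way, in per cent of the stretch, is another measure.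

How high is that saddle? The calculation comes to a barrier of 47.7 kcal/mol at ωB97M-V/def2-TZVP//B3LYP-D3(BJ)/def2-SVP in the gas phase, in electronic energy, above the minimum at the reactant end of the path. On the path itself the figure is a barrier of 41.7 kcal/mol at B3LYP-D3(BJ)/def2-SVP in the gas phase, in electronic energy, above the minimum at the reactant end of the path. The blind forecast of 42.0 kcal/mol for the barrier in electronic energy above the minimum at the reactant end of the path at B3LYP-D3(BJ)/def2-SVP in the gas phase turned out 0.3 kcal/mol too high, which counts as a hit.

Do the bonds change together or one after the other? C3-O5 reaches half of its change at 51% of the stretch of the path in which the bonds change, H1-C1 reaches half of its change at 62% of that stretch, and H1-O8 reaches half of its change at 64% of that stretch. On the sequence, the blind forecast that C3-O5 would change before H1-O8 along the path has the numbers leaning in its favour: they put C3-O5 ahead, though not by enough on every measure for a firm call. The forecast that the path would run in one stage holds: along the path the bonds change in one stage.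

Now look again at H1 and O8: once 97% of the stretch of the path in which the bonds change lies behind, the electronic energy at B3LYP-D3(BJ)/def2-SVP in the gas phase has come to 20.8 kcal/mol above the minimum at the reactant end of the path; H1-O8 measures 0.98 Å (bond order 0.77), H1-C1 measures 1.85 Å (0.07), C3-O5 measures 2.32 Å (0.04). The path goes on beyond the point at 97% of that stretch: the energy there is still 13.2 kcal/mol above the minimum at the product end of the path. The calculation arrives at a 7.6 kcal/mol reaction energy at B3LYP-D3(BJ)/def2-SVP in the gas phase, in electronic energy, between the minima at the two ends of the path.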